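The first thought of the forecaster on seeing `C[C:6]1=[N+:4]([O-:9])CCC1.C/[CH:5]=[CH:8]/C(F)(F)F>>C[C@@:6]12CCC[N:4]1[O:9][C@@H:5](C)[C@@H:8]2C(F)(F)F` was that C6 would become a quaternary centre once its new bond to C8 closed. As drawn, from left to right, this step is a 1,3-dipolar cycloaddition of a nitrone to an alkene. Partner A is `C[C:6]1=[N+:4]([O-:9])CCC1`, which bears N4, C6 and O9, and partner B is `C/[CH:5]=[CH:8]/C(F)(F)F`, which bears C5 and C8.

What can be read off the drawing alone? Partner A has a ring of five atoms. Within it, C6 carries a methyl group and is double-bonded to N4. N4 bears the formal positive charge, and O9, bonded to N4, bears the formal negative charge. In partner B, C5 carries a methyl group and C8 carries the trifluoromethyl group. Two bonds form, C6-C8 and O9-C5. C6-N4 drops to a single bond, and so does C8-C5.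

What should the saddle point look like? The forecaster reasoned that the methyl group on C6 would stand in the way of the carbon-carbon bond. The forecaster expected C6-C8 to be the longer forming bond, while O9-C5 should be the shorter one. Both bonds should still be long at the saddle point, and the forecaster judged that the transition state would be central.

How high should the barrier be? The forecaster reasoned that the trifluoromethyl group would narrow the orbital gap to the nitrone. It thought that the quaternary centre at C6 and the disubstituted alkene would add cost, and it guessed a figure from the balance of the two.

Now for the calculation, and for the shape of the path. The path runs in one stage.

How long are the forming bonds at the saddle point? The optimised structure has C6-C8 at 2.25 Å at the transition state, against C6-C8 at 1.56 Å at the product end of the path. The blind forecast of 2.28 Å for C6-C8 at the transition state came out 0.03 Å too long, which counts as a hit.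

The oxygen end is the next question. There the calculation has O9-C5 at 1.93 Å, against O9-C5 at 1.43 Å at the product end of the path. The blind forecast of 2.10 Å for O9-C5 at the transition state came out 0.17 Å too long.

How far have the bonds changed by that point? By bond order is meant the Wiberg bond order in the IAO basis, by charge the IAO charge, at B3LYP-D3(BJ)/def2-SVP. The saddle point carries C6-C8 with a bond order of 0.37 at the transition state and O9-C5 with a bond order of 0.45. The two bonds drawn double in the reactants appear as C6-N4 with a bond order of 1.32 and C8-C5 with a bond order of 1.38. C6-C8 has covered 38% of the way to its product bond order, and O9-C5 has covered 47% of the way to its product bond order. The two forming bonds have made 43% of their change in bond order on average. As for the look of the transition state, the blind forecast that the transition state would be central holds: the saddle point is central.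

Does charge pass between the partners on the way there? Partner A has given up 0.09 e of charge at the transition state, and partner B has taken up 0.09 e of charge at the transition state. The oxygen end of partner A carries -0.54 e on O9 at the reactant end of the path, then -0.41 e on O9 at the transition state. Its carbon end carries 0.07 e on C6 at the reactant end of the path, then 0.13 e on C6 at the transition state. On partner B, the calculation places -0.24 e on C8 at the reactant end of the path, then -0.29 e on C8 at the transition state. The methyl-bearing end of the alkene carries -0.05 e on C5 at the reactant end of the path, then -0.01 e on C5 at the transition state.

Where do the frontier orbitals of the two partners lie? Partner A has the HOMO of partner A at -5.5 eV at B3LYP-D3(BJ)/def2-SVP and the LUMO of partner A at -0.2 eV at B3LYP-D3(BJ)/def2-SVP. Partner B has the HOMO of partner B at -7.8 eV at B3LYP-D3(BJ)/def2-SVP and the LUMO of partner B at -0.5 eV at B3LYP-D3(BJ)/def2-SVP. The gap from the HOMO of partner B to the LUMO of partner A at B3LYP-D3(BJ)/def2-SVP, 7.6 eV, is larger than the gap from the HOMO of partner A to the LUMO of partner B at B3LYP-D3(BJ)/def2-SVP, 5.0 eV.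

What remains is the energy of the step. For the energies, the level is ωB97X-D/def2-TZVP//B3LYP-D3(BJ)/def2-SVP in the gas phase, the energies are given in electronic energy and a barrier is counted from the complex of the two partners, unless something else is named. Between the two ends of the path the calculation gives a -17.6 kcal/mol reaction energy at ωB97X-D/def2-TZVP//B3LYP-D3(BJ)/def2-SVP in the gas phase, in electronic energy, between the minima at the two ends of the path.

What does it cost to bring each partner into its shape at the saddle point? The electronic distortion energy of partner B at B3LYP-D3(BJ)/def2-SVP in the gas phase, 16.8 kcal/mol, is smaller than that of partner A, 18.4 kcal/mol. For the climb itself, the optimisation yields a 17.0 kcal/mol barrier at B3LYP-D3(BJ)/def2-SVP in the gas phase, in electronic energy, above the complex of the two partners. The 18.4 kcal/mol of electronic energy to distort partner A, the 16.8 kcal/mol of electronic energy to distort partner B and the electronic interaction energy of -30.7 kcal/mol between them add up to the barrier of 4.5 kcal/mol in electronic energy above the separated molecules at B3LYP-D3(BJ)/def2-SVP in the gas phase. The depth of the complex is no sharp number here: in a double-zeta basis close partners borrow each other's basis functions, and that lowers both the complex and the transition state by a few kcal/mol against the separated molecules.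

What does a surrounding medium do to that climb? The barrier, counted from the separated molecules, rises by 3.2 kcal/mol on the way from the gas phase into the SMD (solvation model based on density) continuum model of toluene, at B3LYP-D3(BJ)/def2-SVP, in electronic energy. The barrier, counted from the separated molecules, rises by 4.5 kcal/mol on the way from the gas phase into the SMD (solvation model based on density) continuum model of acetonitrile, at B3LYP-D3(BJ)/def2-SVP, in electronic energy.

And how high is the barrier from the complex in the end? The final figure is a 22.0 kcal/mol barrier at ωB97X-D/def2-TZVP//B3LYP-D3(BJ)/def2-SVP in the gas phase, in electronic energy, above the complex of the two partners. The blind forecast of 15.0 kcal/mol for the barrier in electronic energy above the complex of the two partners at ωB97X-D/def2-TZVP//B3LYP-D3(BJ)/def2-SVP in the gas phase came out 7.0 kcal/mol too low.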